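Read off the drawing, for later: on the left of `COc1ccc(-[c:3]2[n:6][s:4][c:1](=O)[o:8]2)cc1>>COc1ccc([C:3]#[N+:6][S-:4])cc1.O=[C:1]=[O:8]`, C3 carries a para-methoxyphenyl group and C1 carries an exocyclic carbonyl oxygen. As drawn, from left to right, this step is a loss of carbon dioxide from a 1,3,4-oxathiazol-2-one to a nitrile sulfide.

The reactant is a single neutral molecule with a five-membered ring made up of C3, N6, S4, C1 and O8. Two ring bonds break, C3-O8 and S4-C1, and these two cuts divide the ring into two fragments. One fragment holds C3, N6 and S4 along with the aryl group. The other holds C1, O8 and the carbonyl oxygen. No pair of atoms that is unbonded on the left is bonded on the right, so the product side has no new connection between atoms, only new bond types within the fragments.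

The aryl-bearing product is an open chain, the nitrile sulfide. In it, C3-N6 is drawn as a triple bond, N6 bears a formal positive charge, and S4, now a terminal atom, bears a formal negative charge. Those two formal charges cancel, which leaves this product neutral overall. The other product is carbon dioxide, a separate neutral molecule. There C1-O8 rises to a double bond, and C1 has a double bond to each of its two oxygens.

Geometries, harmonic frequencies and energies are all computed at B3LYP-D3(BJ)/def2-SVP in the gas phase; throughout this class one molecule becomes two; a reaction energy here is the product side's energy less the reactant side's, taken between the separate, relaxed molecules of the two sides; free energies are for ideal gases at 298.15 K, each species at 1 atm. The electronic reaction energy of this step, 14.8 kcal/mol, becomes 0.7 kcal/mol in free energy: the correction amounts to -14.1 kcal/mol. -12.8 kcal/mol is the entropy term by itself: splitting one molecule into two trades vibration for translation and rotation; beside the entropy term stands -1.3 kcal/mol of zero-point energy and thermal enthalpy. Class aside, over 8,144 computed steps in which one molecule becomes two, none larger than 24 non-hydrogen atoms, around a median of -15.1 kcal/mol, four in five of the corrections lie from -17.1 kcal/mol to -13.3 kcal/mol; so a step of no known class is estimated by its electronic reaction energy less 15.1 kcal/mol, with 2.0 kcal/mol as the margin. The margin is too narrow for some kinds of splitting, though, which take off about 18 kcal/mol. Narrowed to this class (261 counted steps) the median correction is -14.0 kcal/mol and four in five fall between -14.4 kcal/mol and -13.8 kcal/mol; the step told here stands inside that range. To estimate the reaction energy in free energy of a further step of this class, take 14.0 kcal/mol off its electronic reaction energy and allow 0.4 kcal/mol (how far that range reaches from its median); the two margins come from how far the corrections scatter; the error of the level itself is in neither. For this step the coarser estimate is -0.3 kcal/mol, the computed value 0.7 kcal/mol: 1.0 kcal/mol away, inside the coarser rule's margin of 2.0 kcal/mol. The class's rule yields 14.8 kcal/mol less 14.0 kcal/mol, that is 0.8 kcal/mol, and leaves 0.1 kcal/mol to the computed 0.7 kcal/mol: inside the class's margin of 0.4 kcal/mol; the nearer estimate is the class's.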